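Which bonds change in each of the two reactions below, and what does the calculation give for the climb to each saddle point?

As drawn, the first reaction is `C#Cc1[cH:9][cH:14][n:11][nH:2]1>>C#CC1=[C+:9][CH2:14][N-:11][NH:2]1` and the second reaction is `C[C:1](=[NH:7])[CH3:15].[H]/[N:12]=[N:3]\[H]>>[NH2:12][NH:3][CH3:15].C[C:1]#[N:7]`.

The first reaction starts from one molecule, and one molecule stands at its end. That molecule is a five-membered ring of three carbons and two nitrogens, and the two nitrogens, N11 and N2, sit next to each other. N2 bears a hydrogen and N11 bears none. Going round the ring from N2, the atoms are an unlabelled carbon, C9, C14, N11 and back to N2. The unlabelled carbon carries the ethynyl group, a carbon-carbon triple bond that ends in a hydrogen. C9 bears the hydrogen H9, and C14 bears a hydrogen of its own.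

What changes is the place of H9. The C9-H9 bond breaks and the C14-H9 bond forms: H9 moves onto the neighbouring ring atom. That is one bond broken and one bond formed. All five ring atoms stay in the ring, and the ethynyl group stands untouched in the product. C14 now holds two hydrogens, and C14-N11 drops to a single bond. In the product C9 has no hydrogen and carries a formal positive charge, and a double bond joins it to the carbon with the ethynyl group. N11 carries a formal negative charge, and N2 keeps its hydrogen. What is there at the end that was not there at the start is a ring with two opposite formal charges, on C9 and on N11, and a ring carbon with two hydrogens.

The level is ωB97M-V/def2-TZVP on geometries from B3LYP-D3(BJ)/def2-SVP in the gas phase throughout; the first reaction's barriers are counted from the minimum at the reactant end of the path, the second's from the separated molecules. Zero-point and thermal terms come from a frequency calculation at B3LYP-D3(BJ)/def2-SVP, at 298.15 K. From electronic energy to free energy, the first reaction's barrier in kcal/mol reads 86.0 (electronic energy), 82.9 (zero-point energy added), 82.8 (enthalpy), 82.9 (free energy, harmonic, 1 atm), 82.9 (free energy, low modes after Grimme, 1 M).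

The second reaction starts from two molecules, and two molecules stand at its end. One partner has C1 at its centre: C1 carries two methyl groups, one labelled C15 and the other unlabelled, and a double bond to N7, and N7 bears the hydrogen H7. The other partner is small: N12 and N3 are joined by a double bond, with one hydrogen on each nitrogen.

Two bonds break and two bonds form. N7-H7 breaks and H7-N12 forms: H7 moves from the nitrogen of the one partner to a nitrogen of the other. C15-C1 breaks and C15-N3 forms: the methyl group C15 moves from carbon to the remaining nitrogen of that partner. C1-N7 rises to a triple bond, and N3-N12 drops to a single bond. At the saddle point the reacting atoms C1, N7, H7, N12, N3 and C15 form a ring of six atoms. One product holds N12 and N3 in a short chain: N12 has two hydrogens, the former H7 among them, and N3 has one hydrogen and the methyl group C15. The other product holds C1 with its unlabelled methyl group and a triple bond to N7, and N7 bears no hydrogen. All four drawn molecules of the reaction are neutral. What is there at the end that was not there at the start is a triple bond from C1 to N7 and a bond from C15 to N3.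

From electronic energy to free energy, the second reaction's barrier in kcal/mol reads 83.8 (electronic energy), 83.6 (zero-point energy added), 82.7 (enthalpy), 94.4 (free energy, harmonic, 1 atm), 92.6 (free energy, low modes after Grimme, 1 M).

Two drawn molecules meet in the second reaction, and one drawn molecule enters the first. From 1 atm to 1 M: the second reaction's free-energy barrier, in which two molecules become one saddle point, falls by 1.9 kcal/mol at 298.15 K (RT ln 24.46); the first reaction's, in which one species goes in, stays as it is. Apart from the standard state, the last step moves the first reaction's barrier by 0.0 and the second's by +0.1 kcal/mol: the low modes' treatment after Grimme.

Among the many differences in the drawings, one heads the comparison: two molecules go into the second reaction, one into the first reaction; in both a hydrogen is among the atoms whose bonds form or break. In the first reaction the hydrogen lands on the neighbouring atom of the same ring, and the ring atoms keep their places. In the second reaction the hydrogen crosses from one molecule to another, and a methyl group crosses too. The first reaction breaks a carbon-hydrogen bond and forms a carbon-hydrogen bond. The second reaction breaks a nitrogen-hydrogen bond and a carbon-carbon bond, and it forms a nitrogen-hydrogen bond and a carbon-nitrogen bond. The ring of the first reaction has five atoms from start to end, and the four molecules of the second reaction hold no ring. The first reaction ends with two opposite formal charges in one molecule, the second with two neutral molecules. One molecule stays one in the first reaction, and two stay two in the second.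

In the calculation, for the hydrogen shift on the ring and the transfer between the two molecules, in electronic energy the first reaction's barrier is the higher by 2.2 kcal/mol; in free energy (low modes after Grimme, 1 M) the second reaction's is, by 9.7 kcal/mol: the order has turned round. One ring that keeps its five atoms stands against two molecules of which one hands a hydrogen and a methyl group to the other. The gap between the two barriers, the first reaction's less the second's, is +2.2 kcal/mol in electronic energy and -9.7 kcal/mol in free energy (low modes after Grimme, 1 M): a change by -11.9 kcal/mol, made up of -2.9 from zero-point energy, +0.8 from the step to enthalpy, -11.6 from the step to free energy and +1.8 kcal/mol from the last step. The largest of the four parts is that of the step to free energy; the parts of the step to free energy and of the last step have opposite signs.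

Turning to the lone ring and the meeting pair, from enthalpy to free energy (harmonic, 1 atm) the second reaction's barrier shifts by +11.7 and the first reaction's by +0.1 kcal/mol; 11.6 kcal/mol lies between the two steps, and the higher one is the second reaction's. One molecule is still one structure at its saddle point, where H9 passes between C9 and C14. The first reaction: translation 0.0, rotation 0.0, vibrations +0.1 kcal/mol: together the step of +0.1 kcal/mol from enthalpy to free energy (harmonic, 1 atm). Two molecules are one structure at their saddle point, where H7 passes to N12 and C15 passes to N3. Of the second reaction's step of +11.7 kcal/mol from enthalpy to free energy (harmonic, 1 atm), translation gives +10.4, rotation +4.0, the vibrations -2.7 kcal/mol. With one ring going in on the one side and two molecules on the other, of the two steps from enthalpy to free energy, the motion of whole molecules (translation and rotation) gives +14.4 in the second reaction and 0.0 kcal/mol in the first reaction: in the second reaction the vibrations give back a part of what the lost motion costs. For the pair drawn at the top, the ring on one side and the two molecules on the other, the step from enthalpy to free energy is the higher for the reaction from two molecules, as in 100 of 100 pairs of this kind. Two molecules that move and turn freely become one structure at the saddle point; motions of whole molecules become vibrations, entropy is lost, and at 298.15 K that loss raises the free-energy barrier.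

The hydrogens that change partners in the two drawings come next: zero-point energy shifts the first reaction's barrier by -3.1 and the second reaction's by -0.2 kcal/mol; 2.9 kcal/mol lies between the two steps, and the lower one is the first reaction's.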